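Read the drawing before trusting any number: `C1C(=O)NC([C@H](C1)NC(=O)[CH:5]=[CH2:2])=O.C1CC([C:9]#[N+:3][O-:1])CCC1>>[C:9]1(C2CCCCC2)=[N:3][O:1][C@@H:5]([CH2:2]1)C(N[C@@H]1C(NC(=O)CC1)=O)=O`. In the substrate, C2 is a terminal methylene end and C5 carries the amide carbonyl. That amide nitrogen sits on a six-membered ring holding two carbonyl groups. In the cyclohexyl nitrile oxide, C9 carries the cyclohexyl ring and is triple-bonded to N3, and N3 bears O1. The drawing shows a cycloaddition of a nitrile oxide to a terminal alkene.

What must change? C2-C9 forms, C5-O1 forms, C2-C5 becomes a single bond, and C9-N3 becomes a double bond. The product holds a new five-membered ring.

What could be argued from this alone? The forecaster was given the drawings, the changing bonds, the method and the questions, and no number. The forecaster expected carbon-carbon bonding to be further along than the oxygen closure at the transition state. It reasoned that the C5-O1 contact should be longer because the oxygen end would close later and C5 would be conjugated with the carbonyl. The forecaster thought the conjugated amide should activate the alkene slightly. It reasoned that the large partners should gain dispersion attraction in the gas phase. The forecaster concluded that these effects should bring the barrier down. A neural network potential named OrbMol v2 gave both geometries and energies. The potential mimics ωB97M-V with def2-TZVPD. A small network taught on similar steps at the potential's target DFT level corrected both geometries and energies.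

So how far apart are the reacting atoms? The saddle point shows C2-C9 of length 2.15 Å and C5-O1 at 2.25 Å. The forecast of 2.22 Å for C2-C9 turned out 0.07 Å too long. The guess of 2.42 Å for C5-O1 proved 0.17 Å too long.

Distances alone do not say how much bond exists. GFN2-xTB yielded the Wiberg bond orders and the charges. The computation finds a C2-C9 bond order of 0.29 in the transition state and a C5-O1 bond order of 0.20. And the bonds of the reactants? The same structure has a C2-C5 bond order of 1.64 in the transition structure, a C9-N3 bond order of 2.09 and an N3-O1 bond order of 1.37.

What remains is the height of the barrier. The zero is the separate molecules, with gas-phase electronic energy. The calculation arrives at a 9.0 kcal/mol barrier. The blind guess of 10.0 kcal/mol for the barrier came out 1.0 kcal/mol too high. One initial conformer lies behind the barrier.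

And how do the two sides of the step compare? They stand apart by a reaction energy that comes to -51.1 kcal/mol, between the isolated, relaxed molecules of the two sides.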